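Let us write the step on the board: `C[SiH:8](C)[C@@H:3]1[CH:4]=[CH:5][CH:6]=[C:2]1Cl>>C[SiH:8](C)[C@H:4]1[CH:3]=[C:2](Cl)[CH:6]=[CH:5]1`. The forecaster pictured a silicon that would bridge C3 and C4 on its way across. As drawn, from left to right, this step is a [1,5]-sigmatropic shift of a silyl group around a cyclopentadiene ring.

Before we go on, let us read the drawing atom by atom. The ring has five carbons. C3 carries the dimethylsilyl group and a hydrogen, and the chlorine stands on C2, the other ring neighbour of C3. On the right-hand side the dimethylsilyl group stands on C4. One bond forms, Si8-C4, and one bond breaks, Si8-C3. Around the ring, C3-C2 rises to a double bond and C5-C6 rises to a double bond. Meanwhile C4-C5 drops to a single bond and C6-C2 drops to a single bond.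

Now let us follow the forecaster's reasoning. The forecaster reasoned that this shift should be easy because the ring would hold the two carbons close. It reasoned that the diffuse valence shell of silicon should be comfortable in a bridging arrangement. The forecaster expected delocalisation in the ring at the saddle point to help as well. The forecaster argued that the two ends of the migration should be almost alike. It expected silicon to stand roughly equidistant from C3 and C4 at the saddle point, with each distance stretched beyond a normal single bond. The forecaster reasoned that a step close to thermoneutral should have a central transition state.

With that on the left of the board, we turn to the calculation and begin with the height of the pass. Barriers are counted from the reactant at its lowest located minimum; unless something else is named they are given in electronic energy, in the gas phase, at ωB97X-D/def2-SVP//B3LYP-D3(BJ)/def2-SVP. The calculation gives a barrier of 15.4 kcal/mol in electronic energy above the reactant at its lowest located minimum at ωB97X-D/def2-SVP//B3LYP-D3(BJ)/def2-SVP in the gas phase. The blind forecast of 15.5 kcal/mol for the barrier in electronic energy above the reactant at its lowest located minimum at ωB97X-D/def2-SVP//B3LYP-D3(BJ)/def2-SVP in the gas phase was 0.1 kcal/mol too high, which counts as a hit. For the two ends of the step, we write down a reaction energy of 0.8 kcal/mol in electronic energy between the separate, relaxed molecules of the two sides at ωB97X-D/def2-SVP//B3LYP-D3(BJ)/def2-SVP in the gas phase.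

Next we look at the saddle point itself, which has a single imaginary frequency of 321i cm-1. Let us walk along the bond that breaks. Our starting point is an Si8-C3 distance of 1.94 Å at the reactant end of the path. The optimised saddle has an Si8-C3 distance of 2.19 Å at the transition state. The forecast of 2.24 Å for Si8-C3 was 0.05 Å too long, which counts as a hit. Now we take the bond that forms, where the same structure has an Si8-C4 distance of 2.19 Å. The forecast of 2.27 Å for Si8-C4 was 0.08 Å too long, which counts as a hit. The path ends with an Si8-C4 distance of 1.94 Å at the product end of the path.

Let us add the electronic side of the board. Charges are IAO charges and bond orders are Wiberg bond orders in the IAO basis, at B3LYP-D3(BJ)/def2-SVP. On the ring we note -0.37 e on C3 at the reactant end of the path beside -0.26 e on C3 at the transition state, and then -0.16 e on C4 at the reactant end of the path beside -0.24 e on C4 at the transition state. The migrating atom has 0.97 e on Si8 at the reactant end of the path beside 1.00 e on Si8 at the transition state.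

The bond orders at the saddle come next, and we start with silicon, which has a bond order of 0.40 for Si8-C4 and a bond order of 0.38 for Si8-C3. In the ring we write a bond order of 1.33 for C3-C2 and a bond order of 1.44 for C5-C6. Beside them stand a bond order of 1.35 for C4-C5 and a bond order of 1.41 for C6-C2.

How far have the two silicon bonds come? Si8-C4 stands at 50% of its change in bond order, and Si8-C3 stands at 52% of its change in bond order. On average the two forming and breaking bonds stand at 51% of their change in bond order, with a synchronicity of 0.98 at the transition state. In the motion across the pass, Si8-C4 makes up 49% of the stretching of the two forming and breaking bonds in the imaginary mode, and Si8-C3 makes up 51% of the stretching of the two forming and breaking bonds in the imaginary mode. The blind forecast that the transition state would be central holds: the saddle point is central.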